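`N#C[C:6]1(C#N)[CH2:7][N:2]1c1ccc(-c2ccccc2Cl)cc1`

At the reactant end of the path stands an aziridine, a three-membered ring of one nitrogen and two carbons, with every ring bond in place. The ring nitrogen is N2. It carries a benzene ring, and at the para position of that ring stands a second benzene ring with a chlorine ortho to the link between the two. The ring carbon C6 bears two cyano groups and no hydrogen. The ring carbon C7 is a methylene group with two hydrogens. All atoms of the reactant are uncharged as drawn. The step as drawn is `N#C[C:6]1(C#N)[CH2:7][N:2]1c1ccc(-c2ccccc2Cl)cc1>>N#C[C-:6](C#N)[N+:2](c1ccc(-c2ccccc2Cl)cc1)=[CH2:7]`. As drawn, from left to right, this step is a ring opening of an aziridine to an azomethine ylide. Reading the two sides against each other, C6-C7 breaks, and N2-C7 rises to a double bond. The right-hand side carries a formal positive charge on N2 and a formal negative charge on C6, which keeps its two cyano groups. The three-membered ring is gone on that side: C6 and C7 are then linked only through N2. The aryl substituent stays on N2. Along the path the bonds change in one stage.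

For the energies that come next, the level is B3LYP-D3(BJ)/def2-SVP in the gas phase and the energies are given in electronic energy, unless something else is named; a barrier is counted from the minimum at the reactant end of the path. For the bonds, charges are IAO charges and bond orders are Wiberg bond orders in the IAO basis. The one bond drawn as breaking gives the thread to follow along the path. The bond to watch is C6-C7: 22% into the stretch of the path in which the bonds change, the electronic energy at B3LYP-D3(BJ)/def2-SVP in the gas phase stands at 14.5 kcal/mol above the minimum at the reactant end of the path; C6-C7 is 1.72 Å long (bond order 0.80). How far along the path is C6-C7 half changed? C6-C7 is half changed at 58% of the stretch of the path in which the bonds change. Where does the transition state lie? The transition state comes at 64% of that stretch. Judged by how far the bond changes have come, the transition state is central. How high does it stand? The calculation gives a 24.4 kcal/mol barrier in electronic energy above the minimum at the reactant end of the path at B3LYP-D3(BJ)/def2-SVP in the gas phase. Beside it stands a 32.5 kcal/mol barrier in electronic energy above the minimum at the reactant end of the path at ωB97M-V/def2-TZVP//B3LYP-D3(BJ)/def2-SVP in the gas phase.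

Attention stays on C6-C7: 76% into the stretch of the path in which the bonds change, the electronic energy at B3LYP-D3(BJ)/def2-SVP in the gas phase stands at 23.6 kcal/mol above the minimum at the reactant end of the path; C6-C7 is 2.08 Å long (bond order 0.41). The point at 76% of that stretch is not the path's end: its energy stands 24.9 kcal/mol above the minimum at the product end of the path. The step comes with a reaction energy of -1.3 kcal/mol in electronic energy between the minima at the two ends of the path at B3LYP-D3(BJ)/def2-SVP in the gas phase. This step's reaction energy is better taken from ωB97M-V/def2-TZVP, which on the same geometries gives +6.9 kcal/mol. In electronic energy the step is therefore uphill, not downhill.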